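`C/[CH:4]=[CH:1]/C.Fc1cc(F)cc([C:5](=[O:7])[O:9][OH:3])c1`

What happens to this oxygen transfer when the methyl group on C1 of the alkene is exchanged for a cyanomethyl group?

Both reactions share the oxidant, `O=C(OO)c1cc(F)cc(F)c1`, a peroxy acid with two fluorine atoms on its ring, and both share the same set of bond changes. Here is the methyl member as drawn: `C/[CH:4]=[CH:1]/C.Fc1cc(F)cc([C:5](=[O:7])[O:9][OH:3])c1>>C[C@@H:4]1[C@@H:1](C)[O:3]1.Fc1cc(F)cc([C:5]([OH:7])=[O:9])c1`. Follow the atoms slowly. O3 carries H3 and is joined to O9. O3 goes over to the alkene, where C4-O3 and C1-O3 form, and C4-C1 drops to a single bond. O3-O9 breaks and O3-H3 breaks, while H3-O7 forms. On the acid side, C5-O7 drops to a single bond and O9-C5 rises to a double bond. The new molecule `C[C@H]1O[C@@H]1C` holds a three-membered ring, and the other product is `O=C(O)c1cc(F)cc(F)c1`.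

Now the one difference. The alkene of the second reaction is `C/[CH:4]=[CH:1]/CC#N`. C4 still bears its methyl group, and the new group stands directly on C1, an atom that gains a bond to O3. Its cyano group sits one carbon away from C1.

That leaves three questions for us. How high is the barrier in each member? What does each transition state look like? Where does each reaction end?

Before any energy appears, one convention: read every energy as electronic energy at ωB97M-V/def2-TZVP on geometries from B3LYP-D3(BJ)/def2-SVP in the gas phase unless the sentence names something else, and every barrier as measured from the separated molecules. Turning to the barriers, from the methyl member to the cyanomethyl member the barrier in electronic energy above the separated molecules at ωB97M-V/def2-TZVP//B3LYP-D3(BJ)/def2-SVP in the gas phase goes up by 3.3 kcal/mol, from 18.5 kcal/mol to 21.8 kcal/mol.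

Next, the transition states, and a note on the quantities we will use: charges are IAO charges and bond orders are Wiberg bond orders in the IAO basis, at B3LYP-D3(BJ)/def2-SVP. The group stands on C1. The bond to ask about is therefore the one that C1 is making, C1-O3. C1-O3 stands at 29% of its change in bond order at the transition state of the methyl member, and C1-O3 stands at 34% of its change in bond order at the transition state of the cyanomethyl member.

How does that bond compare with its partner at the other alkene carbon? C4-O3 and C1-O3 are about equally far along at the transition state of the methyl member.

Then the peroxy group, where O3 parts from O9 and from H3. O3-O9 is further along than O3-H3 at the transition state of the methyl member, and at the transition state of the methyl member, H3-O7 is less advanced than O3-O9. For the second alkene, at the transition state of the cyanomethyl member, O3-H3 is less advanced than O3-O9, and at the transition state of the cyanomethyl member, O3-O9 is further along than H3-O7.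

Now set the alkene side against the moving hydrogen. At the transition state of the methyl member, O3-H3 is less advanced than C1-O3, and C1-O3 is further along than O3-H3 at the transition state of the cyanomethyl member.

Look at charge too, on the alkene carbon that bears the methyl group in both reactions. The calculation places -0.03 e on C4 at the transition state of the methyl member and -0.01 e on C4 at the transition state of the cyanomethyl member.

Several other quantities can be read across the pair at once: the two members are about the same in the share of its change in bond order that C4-O3 has made, the share of its change in bond order that H3-O7 has made, the share of its change in bond order that O3-H3 has made, the share of its change in bond order that O3-O9 has made, the charge on C1, the charge on O3, the charge on H3, the charge on O9 and the charge on O7, all at the transition state. As for the position of the saddle point along the path, the transition state is early in both members.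

And where does each reaction end? The reaction energy in electronic energy between the separate, relaxed molecules of the two sides at ωB97M-V/def2-TZVP//B3LYP-D3(BJ)/def2-SVP in the gas phase for the methyl member, -53.5 kcal/mol, and that for the cyanomethyl member, -52.6 kcal/mol, are about the same.

For a second look at the barriers, the barrier in electronic energy above the separated molecules at B3LYP-D3(BJ)/def2-SVP in the gas phase for the methyl member, 8.2 kcal/mol, is lower than that for the cyanomethyl member, 10.8 kcal/mol.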